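Start with the groups at the reacting atoms in this reaction: `C/[CH:3]=[N+:9](/C)[O-:2].C1COC([C:8]#[N:7])O1>>C[C@H:3]1[N:9](C)[O:2][C:8](C2OCCO2)=[N:7]1`. The step drawn here, read from left to right, is a 1,3-dipolar cycloaddition of a nitrone to a nitrile. What does the nitrone carry? C3 bears a methyl group and one hydrogen, and a double bond joins it to N9. N9 bears the second methyl group and O2, and you see a formal positive charge on N9 and a formal negative charge on O2. And the nitrile? Its carbon, C8, is joined by a triple bond to N7, and N7 carries nothing else. On its other side, C8 is attached to a ring carbon that bears one hydrogen and stands between two ring oxygens. Two methylene groups close that five-membered ring, and none of its atoms carries a label.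

Which bonds change? Two bonds form: C3-N7 joins the carbon end of the nitrone to the nitrile nitrogen, and O2-C8 joins the nitrone oxygen to the nitrile carbon. C3-N9 drops to a single bond, and N7-C8 drops to a double bond. A single line joins N9 to O2 on both sides of the arrow.

What do you have in the product? A new five-membered ring of C3, N7, C8, O2 and N9, with no formal charges left. C3 now bears its methyl group, its hydrogen, N9 and N7, and is drawn as a stereocentre. C8 bears the oxygen-containing ring, O2 and a double bond to N7.

Barriers from the separated molecules, in electronic energy, in the gas phase, on geometries optimised at B3LYP-D3(BJ)/def2-SVP. This step's barrier reads 6.4 kcal/mol at B3LYP-D3(BJ)/def2-SVP and 11.8 kcal/mol at B3LYP-D3(BJ)/def2-TZVP, a move by +5.4 kcal/mol. Among the 51 steps of its class computed alike the median move is +4.9 kcal/mol; between +4.2 kcal/mol and +5.5 kcal/mol lie eight of ten: this step lies inside that span. A next step of this class computed alike: its barrier at B3LYP-D3(BJ)/def2-SVP plus the class's median, give or take 0.7 kcal/mol, is what to expect at B3LYP-D3(BJ)/def2-TZVP: it held in eight of ten or more of these steps. This step's own sum, 11.3 kcal/mol, misses its barrier at B3LYP-D3(BJ)/def2-TZVP by 0.5 kcal/mol: within the allowance; taken as it is, the barrier at B3LYP-D3(BJ)/def2-SVP misses that at B3LYP-D3(BJ)/def2-TZVP by 5.4 kcal/mol; this step is one of the 51 steps counted.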